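`O=c1o[c:9](C(F)(F)F)[cH:2][cH:6][cH:8]1.CO[C:5]#[CH:7]>>CO[C:5]1=[CH:7][C@@:9]2(C(F)(F)F)OC(=O)[C@@H:8]1[CH:6]=[CH:2]2`

`C[c:9]1oc(=O)[cH:8][cH:6][cH:2]1.CO[C:5]#[CH:7]>>CO[C:5]1=[CH:7][C@:9]2(C)OC(=O)[C@H:8]1[CH:6]=[CH:2]2`

Each of the two reactions drawn here, read from left to right, is a Diels-Alder reaction of a 2-pyrone with an alkyne.

What stays the same in both reactions is the alkyne and the ring that it meets. In the trifluoromethyl member and in the methyl member alike, the alkyne carries a methoxy group on C5 and a hydrogen on C7. Its partner is a six-membered lactone ring: from the carbonyl carbon the ring runs through the ring oxygen to C9, then on through C2 and C6 to C8, which closes back onto the carbonyl carbon. Two bonds form, C8-C5 and C9-C7, and no bond breaks. C5-C7, a triple bond in the alkyne, stands as a double bond in each product. In the ring, drawn with double bonds at C2-C9 and C8-C6, C2-C9 drops to a single bond, C8-C6 drops to a single bond, and C6-C2 rises to a double bond.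

The one group that differs stands on C9: a trifluoromethyl group in the trifluoromethyl member, a methyl group in the methyl member. C9 is a reacting atom, and the group therefore sits directly on an atom that gains a bond. The products are bridged bicyclic lactones with C8 and C9 as bridgeheads. Three bridges link these two atoms: C5-C7 with its methoxy group, C6-C2, and the lactone unit of ring oxygen and carbonyl carbon.

At 1.0 kcal/mol or less a gap counts as too close to call; both levels use one set of geometries, optimised at B3LYP-D3(BJ)/def2-SVP; either member's barrier starts from the separated molecules; the barriers are given in electronic energy, in the gas phase.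

The trifluoromethyl member comes to a barrier of 25.3 kcal/mol at B3LYP/def2-SVP, the methyl member to one of 27.8 kcal/mol; the trifluoromethyl member's is the lower by 2.5 kcal/mol.

The barriers at B3LYP-D3(BJ)/def2-SVP are 16.8 kcal/mol for the trifluoromethyl member and 19.2 kcal/mol for the methyl member; the trifluoromethyl member's is the lower by 2.4 kcal/mol.

The change from B3LYP/def2-SVP to B3LYP-D3(BJ)/def2-SVP moves the trifluoromethyl member's barrier by -8.5 kcal/mol and the methyl member's by -8.6 kcal/mol; taken as the methyl member's barrier less the trifluoromethyl member's, the gap is +2.5 kcal/mol at B3LYP/def2-SVP and +2.4 kcal/mol at B3LYP-D3(BJ)/def2-SVP, a move of 0.1 kcal/mol.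

With 533 pairs of 315 reactions of this class counted, a barrier's move has a median size of 9.3 kcal/mol, a gap's move one of 0.9 kcal/mol, and eight of ten gaps move by no more than 2.0 kcal/mol; of the 329 pairs whose gap is called at B3LYP/def2-SVP, the order at B3LYP-D3(BJ)/def2-SVP is the same in 238, the reverse in 6 and too close to call in 85; the count takes in this pair too.

As for a further pair of this class, the gap at B3LYP-D3(BJ)/def2-SVP is estimated as the gap at B3LYP/def2-SVP, plus or minus 2.0 kcal/mol in eight cases of ten; a barrier by itself moves by 9.3 kcal/mol in the median, at least twice as far as a gap (0.9 kcal/mol); none of these numbers says how accurate either level is.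

For this pair the gap's move is 0.1 kcal/mol: within the 2.0 kcal/mol that covers eight cases of ten; the pair's order holds: the trifluoromethyl member has the lower barrier at B3LYP/def2-SVP and at B3LYP-D3(BJ)/def2-SVP.

How often such an estimate holds was counted on some computed cases of the class; for further cases it may hold less often.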